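Look at what you are given: `[N-:2]=[N+:8]=[O:9].C/[CH:4]=[CH:3]/CO>>C[C@H:4]1[N:2]=[N:8][O:9][C@@H:3]1CO`. On the alkene, C4 carries a methyl group and C3 carries a hydroxymethyl group, and each of these two carbons keeps one hydrogen. In nitrous oxide the chain runs N2, N8, O9, with a formal negative charge on the end atom N2 and a formal positive charge on the central atom N8; O9, at the other end, carries no formal charge. As drawn, from left to right, this step is a 1,3-dipolar cycloaddition of nitrous oxide to an alkene. Which bonds change? Two bonds form, O9-C3 and N2-C4. C3-C4 drops to a single bond, and O9-N8 drops to a single bond. What is new in the product? You get a five-membered ring free of formal charges, in which C3 bears O9 and the hydroxymethyl group, and C4 bears N2 and the methyl group. Geometries from B3LYP-D3(BJ)/def2-SVP; on them electronic energies in the gas phase, barriers from the separated molecules. Between B3LYP-D3(BJ)/def2-SVP and B3LYP-D3(BJ)/def2-TZVP this step's barrier moves by +3.2 kcal/mol: from 21.1 kcal/mol to 24.3 kcal/mol. In its class 284 steps are computed alike, median move +3.4 kcal/mol; the middle eight tenths reach from +3.0 kcal/mol to +4.0 kcal/mol: this step lies inside that span. On a next step computed alike the B3LYP-D3(BJ)/def2-SVP barrier and the class's median together estimate the barrier that B3LYP-D3(BJ)/def2-TZVP would give, allowance 0.6 kcal/mol: it held in eight of ten or more of these steps. Left as they are, this step's two barriers are 3.2 kcal/mol apart; counting the median in, the sum is 24.5 kcal/mol, the distance 0.2 kcal/mol: within the allowance. This step is itself among the 284 steps counted.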